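`N[O:5][CH3:7].C[C:2](C)=[CH:6]O`

Which bonds have to be made and broken here? Two are made, C7-C2 and O5-C6, and one is broken, C7-O5, in this reaction as drawn: `N[O:5][CH3:7].C[C:2](C)=[CH:6]O>>C[C:2](C)([C@@H:6](O)[O:5]N)[CH3:7]`. The steps classed with this one are steps that start from two molecules, taken from a public data set and computed anew; they share one pattern of bonds with it: a carbon-carbon bond forms, a carbon-oxygen bond forms, a carbon-oxygen bond breaks and a carbon-carbon double bond becomes a single bond. The sorting looks at the changing bonds and at which of them share an atom, at nothing beyond in the molecules; the members hold up to 10 non-hydrogen atoms. What are the two molecules you start from? One is methoxyamine, `[CH3:7][O:5]N`: the oxygen O5 carries an amino group on one side and the methyl carbon C7 on the other. The other is an enol, `C[C:2](C)=[CH:6]O`: C2 carries two methyl groups and is double-bonded to C6, and C6 carries a hydroxyl group and one hydrogen. Now take the changes one at a time. What happens to the methyl carbon C7? C7-O5 breaks, and C7-C2 forms, which puts C7 on the fully substituted end of the enol double bond. And O5? O5-C6 forms, on the enol carbon that bears the hydroxyl group. C2-C6 drops to a single bond. What do the reacting atoms look like at the saddle point? There C7, C2, C6 and O5 form a ring of four atoms. What is new in the product, `C[C:2](C)([CH3:7])[C@@H:6](O)[O:5]N`? C2 now bears three methyl groups, and C6, a stereocentre as drawn, bears an oxygen O5 with its amino group beside the hydroxyl group and the hydrogen. Geometries from B3LYP-D3(BJ)/def2-SVP; on them electronic energies in the gas phase, barriers from the separated molecules. At B3LYP-D3(BJ)/def2-SVP this step's barrier is 66.0 kcal/mol, at ωB97M-V/def2-TZVP 73.4 kcal/mol: a move by +7.4 kcal/mol. Its class, 179 steps computed alike, has a median of +5.3 kcal/mol for that change, with eight of ten from +2.7 kcal/mol to +9.2 kcal/mol: this step lies inside that span. With the median of the class added, the barrier at B3LYP-D3(BJ)/def2-SVP met the one at ωB97M-V/def2-TZVP within 3.9 kcal/mol in eight of ten or more of the counted steps; the same sum and allowance serve for a next step computed alike. This step's own barriers, 66.0 kcal/mol at B3LYP-D3(BJ)/def2-SVP and 73.4 kcal/mol at ωB97M-V/def2-TZVP, differ by 7.4 kcal/mol; with the median added the sum reads 71.3 kcal/mol and misses by 2.1 kcal/mol: within the allowance. This step is itself among the 179 steps counted.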